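What does a single fluorine on the end of the diene do to the barrier of this ring closure?

Let us begin with what the drawing tells us. The fluoro member is `F/[CH:4]=[CH:8]/[CH:7]=[CH2:2].Fc1cccc(C[CH:6]=[O:1])c1>>Fc1cccc(C[C@H:6]2[CH2:2][CH:7]=[CH:8][C@@H:4](F)[O:1]2)c1`. The hydrogen member has the same aldehyde, `[O:1]=[CH:6]Cc1cccc(F)c1`, and takes `[CH2:2]=[CH:7][CH:8]=[CH2:4]` as its diene. In both members two bonds form, C2-C6 and C4-O1, and a ring of six atoms closes. C6 is the aldehyde carbon, O1 is its oxygen, and C2 is a methylene end of the diene. The one change stands on C4, the other end of the diene: a fluorine in one member, a hydrogen in the other. It sits directly on an atom that receives a new bond, and that new bond goes to O1.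

What would one expect from that? The forecaster pictured a fluorine pulling two ways at C4. Its lone pairs might donate into C4 and help. Its inductive withdrawal would take electron density from the whole diene, and its lone pairs would repel those of O1 in the forming bond. The forecaster judged that withdrawal and repulsion would slightly outweigh the help. The forecaster concluded that the hydrogen member would have the lower barrier, and it guessed a figure for the gap.

Unless something else is named, an energy here is an electronic energy at ωB97M-V/def2-TZVP on geometries from B3LYP-D3(BJ)/def2-SVP in the gas phase and a barrier is counted from the separated molecules. On the order of the two members, the blind forecast that the hydrogen member would have the lower barrier does not hold: the barrier in electronic energy above the separated molecules at ωB97M-V/def2-TZVP//B3LYP-D3(BJ)/def2-SVP in the gas phase for the fluoro member, 20.5 kcal/mol, is lower than that for the hydrogen member, 24.2 kcal/mol. The blind forecast of 1.5 kcal/mol for the gap by which the hydrogen member would lie below the other, both barriers taken in electronic energy above the separated molecules at ωB97M-V/def2-TZVP//B3LYP-D3(BJ)/def2-SVP in the gas phase, came out 5.2 kcal/mol too large. Read from one member to the other, the barrier in electronic energy above the separated molecules at ωB97M-V/def2-TZVP//B3LYP-D3(BJ)/def2-SVP in the gas phase of the fluoro member lies 3.7 kcal/mol below that of the hydrogen member.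

Now look at each member's transition state, where the reacting atoms form a ring of six atoms in an endo arrangement. The fluorine stands on C4, and the bond to ask about is C4-O1. Then comes C2-C6. By bond order is meant the Wiberg bond order in the IAO basis, by charge the IAO charge, at B3LYP-D3(BJ)/def2-SVP. The two members are about the same in the share of its change in bond order that C2-C6 has made, the share of its change in bond order that C4-O1 has made, the charge on C2, the charge on C6 and the charge on O1, all at the transition state.

That leaves the atom that carries the change. At C4 itself, the charge on C4 at the transition state of the hydrogen member, -0.13 e, is more negative than that at the transition state of the fluoro member, 0.29 e.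

Where the step ends is the next thing to look at. On the product side, the reaction energy in electronic energy between the separate, relaxed molecules of the two sides at ωB97M-V/def2-TZVP//B3LYP-D3(BJ)/def2-SVP in the gas phase for the fluoro member, -35.5 kcal/mol, is lower than that for the hydrogen member, -28.5 kcal/mol.

Finally, the two barriers can be set side by side once again: the barrier in electronic energy above the separated molecules at B3LYP-D3(BJ)/def2-SVP in the gas phase for the fluoro member, 15.3 kcal/mol, is lower than that for the hydrogen member, 17.5 kcal/mol.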